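Which bonds change in `CCc1cccc([C:4]#[N+:9][S-:7])c1.C[CH:3]=[CH2:1]>>CCc1cccc([C:4]2=[N:9][S:7][C@H:3](C)[CH2:1]2)c1`, and how high is the barrier for that change?

Start with the bonds. Two have to be made, C4-C1 and S7-C3, and nothing has to break outright. Two others change order: C1-C3 drops to a single bond, and C4-N9, drawn triple on the left, is drawn double on the right.

Now read the partners one at a time. The aryl partner ends in a chain of three atoms, C4, N9 and S7, with a formal plus charge on N9 and a formal minus charge on S7. C4 is attached to an aryl ring, and that ring carries an ethyl group meta to the chain. Neither the ring nor the ethyl group takes part in the bonds that change. The other partner is propene: C3 carries the methyl group and one hydrogen, and C1 is the methylene end of the double bond.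

Now join them as drawn. The two ends of the chain each take one end of the double bond: C4 takes C1, and S7 takes C3. That closes a ring. Walk round it in the product and you meet C4, N9, S7, C3 and C1, five atoms, and then C4 again. The formal charges are gone in the product: N9 and S7 are neutral as drawn, with the nitrogen doubly bound to C4 and singly bound to the sulfur. The methyl group stands on C3, the ring carbon next to the sulfur, and C1 is a ring methylene between C3 and C4. C3 is a stereocentre in the product, drawn with one configuration. All of this is one step, with one saddle point between the paired partners and the ring.

How high is that saddle point?

No structure was relaxed in a solvent: each number there rests on single points at the gas-phase geometries and is set against the gas phase; energies are electronic, at B3LYP-D3(BJ)/def2-SVP, the barrier counted from the complex of the two partners; 0.5 kcal/mol or less counts as about the same. For this saddle point the calculation gives a barrier of 11.5 kcal/mol in the gas phase. With the conductor-like model, acetonitrile raises the barrier by 0.9 kcal/mol; toluene raises it by 0.4 kcal/mol: the second counts as about the same as in the gas phase. With SMD, acetonitrile raises the barrier by 0.8 kcal/mol; toluene raises it by 0.6 kcal/mol. For each solvent the two continuum models, the conductor-like one and SMD, give barriers within 0.5 kcal/mol of each other. The charges are IAO charges. The labelled atoms are C4, the chain carbon on the aryl ring; N9 and S7, the nitrogen and sulfur of the chain; and C3 and C1, the methyl-bearing and methylene carbons of propene; at them C4-C1 and S7-C3 form, C4-N9 goes from triple to double, and C1-C3 drops to a single bond. At the transition state the labelled atoms bear about as much charge, signs aside, as at the reactant end of the path. Take 100 steps computed alike whose labelled atoms bear about as much charge, signs aside, at the transition state: acetonitrile in the conductor-like model lowers the barrier in 46 of them, leaves it about the same in 36 and raises it in 18; this step is among the 18 with the higher barrier; in SMD acetonitrile raises this step's barrier.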